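`CC(=O)[C:4]1=[C:1](C)[O:10][C:8](=[O:2])[C:3]1=[O:6]`

The forecaster thought of carbon monoxide the moment it saw the ring: C8 should leave with O2, and the other ring atoms should end up as a ketene.

Now look at what it was looking at. The reactant is `CC(=O)[C:4]1=[C:1](C)[O:10][C:8](=[O:2])[C:3]1=[O:6]`, a five-membered ring. Walk round it with me. C1 carries a methyl group and is bonded to O10. O10 is bonded to C8, which carries the carbonyl oxygen O2. C8 is bonded to C3, which carries the carbonyl oxygen O6. C4 carries an acetyl group and is double-bonded to C1. Out of this come the ketene `CC(=O)[C:4](=[C:3]=[O:6])[C:1](C)=[O:10]` and carbon monoxide, `[C-:8]#[O+:2]`. Two bonds must break, O10-C8 and C8-C3. O10-C1 rises to a double bond, C3-C4 rises to a double bond, C8-O2 rises to a triple bond, and C4-C1 drops to a single bond.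

How high should the climb be? The forecaster reasoned that such extrusions would run on heating alone, and it inferred its barrier from that.

What about the two breaking bonds? The forecaster judged C8-C3 to be the weaker partner, with two partly positive carbonyl carbons at its ends. It reasoned that this bond should be the more stretched at the saddle point. The forecaster expected O10-C8 to stretch less, in the mistaken belief that it should gain some double-bond character as carbon monoxide forms; in fact O10-C8 breaks, and it is C8-O2 that gains bond order.

And the look of the whole saddle point? The forecaster reasoned that one bond would be broken further than the other, while the ring would still be short of the product's geometry. The forecaster concluded that the transition state should be central.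

Now you can turn to the calculation. Here is its convention: barriers are counted from the reactant at its lowest located minimum; unless something else is named they are given in free energy (low modes after Grimme, 1 atm), in the gas phase, at ωB97M-V/def2-TZVP//B3LYP-D3(BJ)/def2-SVP.

How high is the climb, then? The calculation gives a barrier in free energy (low modes after Grimme, 1 atm) above the reactant at its lowest located minimum at ωB97M-V/def2-TZVP//B3LYP-D3(BJ)/def2-SVP in the gas phase that comes to 25.2 kcal/mol. The blind forecast of 28.0 kcal/mol for the barrier in free energy (low modes after Grimme, 1 atm) above the reactant at its lowest located minimum at ωB97M-V/def2-TZVP//B3LYP-D3(BJ)/def2-SVP in the gas phase lies 2.8 kcal/mol over the calculated value.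

And the balance of the whole step? It comes to a reaction energy of -1.0 kcal/mol in free energy (low modes after Grimme, 1 atm) between the separate, relaxed molecules of the two sides at ωB97M-V/def2-TZVP//B3LYP-D3(BJ)/def2-SVP in the gas phase.

Next, take the two bonds to C8, and begin with the carbon-oxygen bond. The path starts from an O10-C8 distance of 1.40 Å at the reactant end of the path and reaches an O10-C8 distance of 2.14 Å at the transition state. The forecast of 1.75 Å for O10-C8 is 0.39 Å shorter than the calculated value.

What of the carbon-carbon bond? It goes from a C8-C3 distance of 1.56 Å at the reactant end of the path to a C8-C3 distance of 2.21 Å at the transition state. The forecast of 2.10 Å for C8-C3 is 0.11 Å shorter than the calculated value and counts as a hit. But the guess that C8-C3 would be the more stretched bond does not hold: O10-C8 has lengthened more.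

Now turn from distances to bonding. The bond orders are of Wiberg's kind, in the IAO basis and the charges are IAO charges, at B3LYP-D3(BJ)/def2-SVP. For the two breaking bonds, the saddle point has an O10-C8 bond order of 0.20 at the transition state and a C8-C3 bond order of 0.27. Round the ring you find an O10-C1 bond order of 1.69, a C3-C4 bond order of 1.43 and a C4-C1 bond order of 1.09. The two carbonyl groups show a C8-O2 bond order of 2.42 and a C3-O6 bond order of 2.01.

What does the path look like as a whole? The path has a single stage, with a synchronicity of 0.93 at the transition state. Bond by bond, O10-C8 has made 80% of its change in bond order at the transition state, and C8-C3 has made 69% of its change in bond order. The two breaking bonds have made 75% of their change in bond order on average. The blind forecast that the transition state would be central does not hold: this is a late transition state.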